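As drawn, the reaction is `[CH3:8][OH:7].CCC[C@@H](C)[CH:6]=[O:9]>>[CH2:8]=[O:7].CCC[C@@H](C)[CH2:6][OH:9]`. As drawn, from left to right, this step is an uncatalysed transfer of two hydrogens from an alcohol to a carbonyl group. In methanol, C8 bears three hydrogens, H8 among them, and the hydroxyl oxygen O7, which carries H7. In the aldehyde, C6 bears one hydrogen and the carbonyl oxygen O9, and its neighbouring carbon is a stereocentre carrying a methyl group and a propyl chain. H8 is transferred between the two carbons: H8-C8 breaks and H8-C6 forms. H7 is transferred between the two oxygens: O7-H7 breaks and H7-O9 forms. C8-O7 rises to a double bond, and C6-O9 drops to a single bond. New in the products are formaldehyde, with two hydrogens on C8, and a primary alcohol whose C6 now bears the former H8 and whose O9 bears the former H7. The two barriers told here count from the separated molecules; in this class two molecules meet at the saddle point; all at B3LYP-D3(BJ)/def2-SVP in the gas phase, the geometries and harmonic frequencies too. Vibrations keep half a quantum each even at absolute zero: the zero-point energy; its change on the way to the saddle point goes into the barrier. In electronic energy the barrier is 22.2 kcal/mol, with zero-point energy 19.9 kcal/mol: this step's correction comes to -2.3 kcal/mol. Over 131 counted steps of the class: a median correction of -2.4 kcal/mol, -2.9 kcal/mol to -2.0 kcal/mol for four in five; this step's correction lies inside that range. To estimate a further step of this class, take 2.4 kcal/mol off its electronic barrier and expect to be within 0.5 kcal/mol, as for at least four in five counted steps. The rule's answer for this step is 19.8 kcal/mol, the calculated barrier 19.9 kcal/mol; they part by 0.1 kcal/mol: inside the margin. This step's electronic barrier is better taken from ωB97M-V/def2-TZVP, which on the same geometries gives 30.8 kcal/mol.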